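Notes to self: one saddle point, several correct numbers for its barrier. Reading the drawing, `C[C:9]#[N+:2][S-:6].CCO[CH:4]=[C:3](C)C>>CCO[C@@H:4]1[S:6][N:2]=[C:9](C)[C:3]1(C)C`, start at the reacting atoms. C9 carries a methyl group and is triply bonded to N2; N2 bears the positive charge and is joined to S6, which bears the negative charge. In the alkene, C4 carries an ethoxy group and one hydrogen, while C3 carries two methyl groups. Two bonds form: C9-C3 and S6-C4. C3-C4 drops to a single bond. C9-N2 is drawn triple on the left and double on the right. The product is a five-membered ring of sulfur, nitrogen and three carbons.

The step drawn here, read from left to right, is a 1,3-dipolar cycloaddition of a nitrile sulfide to an alkene.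

So what do I write down when someone asks how high this step is? Counted from where, and with which method?

Convention for these notes: barriers are counted from the separated molecules; unless something else is named they are given in electronic energy, in the gas phase, at ωB97M-V/def2-TZVP//B3LYP-D3(BJ)/def2-SVP. For this saddle point the calculation gives a barrier in electronic energy above the separated molecules at ωB97M-V/def2-TZVP//B3LYP-D3(BJ)/def2-SVP in the gas phase that comes to 11.2 kcal/mol.

The same saddle point also carries a barrier in electronic energy above the complex of the two partners at ωB97M-V/def2-TZVP//B3LYP-D3(BJ)/def2-SVP in the gas phase that comes to 19.8 kcal/mol. How far apart do the two zeros lie at the level the geometries came from? Counted from the complex of the two partners the barrier in electronic energy at B3LYP-D3(BJ)/def2-SVP in the gas phase is 10.1 kcal/mol higher than counted from the separated molecules. Keep basis-set superposition in mind: with a double-zeta basis, partners that sit close use each other's basis functions, so the complex and the saddle point both come out a few kcal/mol too low relative to the separated molecules.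

Next question: what happens to the number when the structures stay put and only the method changes? Side by side, keeping the structures of the saddle point and of the minima on both sides as B3LYP-D3(BJ)/def2-SVP gave them, the barrier in electronic energy above the separated molecules in the gas phase is 5.3 kcal/mol at B3LYP-D3(BJ)/def2-SVP, 8.3 kcal/mol at B3LYP-D3(BJ)/def2-TZVP, 12.5 kcal/mol at M06-2X/def2-TZVP, 12.4 kcal/mol at ωB97X-D/def2-TZVP and 11.2 kcal/mol at ωB97M-V/def2-TZVP. Now the shifts, one at a time. Set against B3LYP-D3(BJ)/def2-SVP, B3LYP-D3(BJ)/def2-TZVP//B3LYP-D3(BJ)/def2-SVP raises the barrier, counted from the separated molecules, by 3.0 kcal/mol, both in electronic energy in the gas phase. Changing the functional as well, set against B3LYP-D3(BJ)/def2-SVP, M06-2X/def2-TZVP//B3LYP-D3(BJ)/def2-SVP raises the barrier, counted from the separated molecules, by 7.3 kcal/mol, both in electronic energy in the gas phase. Same comparison for one more functional: set against B3LYP-D3(BJ)/def2-SVP, ωB97X-D/def2-TZVP//B3LYP-D3(BJ)/def2-SVP raises the barrier, counted from the separated molecules, by 7.2 kcal/mol, both in electronic energy in the gas phase.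

Where does the step lead? It ends at the ring. The step shows a reaction energy of -30.6 kcal/mol in electronic energy between the minima at the two ends of the path at B3LYP-D3(BJ)/def2-SVP in the gas phase. It also shows a reaction energy of -40.2 kcal/mol in electronic energy between the minima at the two ends of the path at ωB97M-V/def2-TZVP//B3LYP-D3(BJ)/def2-SVP in the gas phase.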